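`CC(C)O[C:6]1=[C:1](Cl)[CH2:7][N:3]=[N:4][CH2:9]1>>CC(C)O[C:6]([C:1](Cl)=[CH2:7])=[CH2:9].[N:3]#[N:4]`

`C[Si](C)(C)[C:6]1=[C:1](Cl)[CH2:7][N:3]=[N:4][CH2:9]1>>C[Si](C)(C)[C:6]([C:1](Cl)=[CH2:7])=[CH2:9].[N:3]#[N:4]`

Read from left to right, both reactions drawn here are of one class: each is a retro-Diels-Alder loss of dinitrogen from a 3,6-dihydropyridazine to a diene.

The isopropoxy member and the trimethylsilyl member share the same ring, the same chlorine and the same bond changes. Each starting molecule is a six-membered ring with two neighbouring nitrogens joined by a double bond, two ring methylene groups and one carbon-carbon double bond. Going round the ring, the atoms are C6, C1, C7, N3, N4 and C9, and the chlorine sits on C1.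

In both reactions C7-N3 breaks and C9-N4 breaks. C7-C1 rises to a double bond, C6-C9 rises to a double bond, and C1-C6 drops to a single bond. N3 and N4 stay joined, and N4-N3 becomes a triple bond.

The one group that is changed sits on C6: in the isopropoxy member it is an isopropoxy group, bound through its oxygen, and in the trimethylsilyl member a trimethylsilyl group, bound through its silicon. C6 keeps its three neighbours throughout and is bonded directly to C9, which loses its bond to N4.

The products are dinitrogen and an open diene with the carbon chain C7, C1, C6, C9. It has methylene ends at C7 and C9, chlorine on C1 and the changed group on C6.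

A gap is called only where it is larger than 1.0 kcal/mol; all barriers here are electronic energies in the gas phase; either member's barrier starts from the reactant at its lowest located minimum; no structure is optimised anew for either level: the geometries are those of B3LYP-D3(BJ)/def2-SVP.

At B3LYP-D3(BJ)/def2-SVP the calculation gives 11.9 kcal/mol for the isopropoxy member and 10.8 kcal/mol for the trimethylsilyl member; between the two lies a gap of 1.1 kcal/mol, the trimethylsilyl member being the lower.

The barriers at ωB97M-V/def2-TZVP are 13.5 kcal/mol for the isopropoxy member and 13.7 kcal/mol for the trimethylsilyl member; at 0.2 kcal/mol apart the two are too close to call.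

From B3LYP-D3(BJ)/def2-SVP to ωB97M-V/def2-TZVP the isopropoxy member's barrier moves by +1.6 kcal/mol and the trimethylsilyl member's by +2.9 kcal/mol; taken as the trimethylsilyl member's barrier less the isopropoxy member's, the gap is -1.1 kcal/mol at B3LYP-D3(BJ)/def2-SVP and +0.2 kcal/mol at ωB97M-V/def2-TZVP, a move of 1.3 kcal/mol.

With 315 pairs of 253 reactions of this class counted, a gap moves by 0.4 kcal/mol in the median where a barrier moves by 3.4 kcal/mol (sizes alone), and by 0.8 kcal/mol or less in eight pairs of ten; 144 of the pairs have a gap that is called at B3LYP-D3(BJ)/def2-SVP: at ωB97M-V/def2-TZVP the order is kept in 120 of these, turned round in none and too close to call in 24; the count takes in this pair too.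

With a further pair of the class in view, the gap at B3LYP-D3(BJ)/def2-SVP carries over to ωB97M-V/def2-TZVP as it is, within 0.8 kcal/mol in eight cases of ten; a single barrier is another matter: its median move, 3.4 kcal/mol, is at least twice the gap's, 0.4 kcal/mol; what is counted is what the change of level does to a pair's gap, not the error of either level.

Here the gap moves by 1.3 kcal/mol, which is beyond the allowance of 0.8 kcal/mol; the pair's order, called at B3LYP-D3(BJ)/def2-SVP, comes too close to call at ωB97M-V/def2-TZVP.

How often such an estimate holds was counted on some computed cases of the class; for further cases it may hold less often.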